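How much does the barrier of this step depend on the kind of calculation, and what do I allow for on a next step of its class?

Let us read the step off its structures, starting from the groups at the reacting atoms: `N[CH:7]=[O:6].C=[CH:1][NH:3]N>>C=[CH:1][O:6][C@H:7](N)[NH:3]N`. Two molecules stand on the left. The first, `N[CH:7]=[O:6]`, is formamide: C7 carries one hydrogen and an amino group, and it is double-bonded to O6. The second, `C=[CH:1][NH:3]N`, is vinylhydrazine: C1 carries one hydrogen, is double-bonded to a methylene end and is single-bonded to N3. N3 in turn carries one hydrogen and an amino group. The steps of its class are taken from two public data sets and computed anew: those in which the same pattern of bonds between the same elements forms, breaks and changes in order.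

Now take the changes one at a time. All of them lie among four atoms: C1, N3, O6 and C7. N3-C1 breaks, which detaches the inner hydrazine nitrogen from the vinyl carbon. N3-C7 forms, which attaches that same nitrogen to the formamide carbon. C1-O6 forms, which attaches the formamide oxygen to the vinyl carbon. C7-O6 drops to a single bond, and O6 stays attached to C7. At the saddle point the reacting atoms form a ring of four atoms. The methylene end and both amino groups stand outside the list of bonds that change, and each stays on the atom that carried it.

In the product, C1 bears O6 in place of N3, and O6 links C1 to C7 through two single bonds. C7 now bears O6, N3, an amino group and a hydrogen, and it is drawn as a stereocentre.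

Barriers from the separated molecules, in electronic energy, in the gas phase, on geometries optimised at B3LYP-D3(BJ)/def2-SVP. This step's barrier reads 62.3 kcal/mol at B3LYP/def2-SVP and 57.1 kcal/mol at B3LYP-D3(BJ)/def2-SVP, a move by -5.2 kcal/mol. Over 121 steps of the class, computed alike, that change has a median of -5.4 kcal/mol; its middle eight tenths run from -7.3 kcal/mol to -4.1 kcal/mol: this step lies inside that span. The barrier at B3LYP/def2-SVP with the class's median added came within 1.9 kcal/mol of the barrier at B3LYP-D3(BJ)/def2-SVP in eight of ten or more of these steps: allow for as much on a next step of the class. For this step the sum is 56.9 kcal/mol and the barrier at B3LYP-D3(BJ)/def2-SVP 57.1 kcal/mol: 0.2 kcal/mol apart, within the allowance; with nothing added the two barriers lie 5.2 kcal/mol apart; this step is one of the 121 steps counted.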